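`O=[C:1]1[CH2:9][CH2:4][O:8]1`

A carbonyl group sits on C1, the ring oxygen O8 is bonded to the same carbon, and two methylene groups, C9 and C4, complete the drawing: `O=[C:1]1[CH2:9][CH2:4][O:8]1>>O=[C:1]=[O:8].[CH2:9]=[CH2:4]`. As drawn, from left to right, this step is a loss of carbon dioxide from a beta-lactone ([2+2] cycloreversion to an alkene).

The reactant `O=[C:1]1[CH2:9][CH2:4][O:8]1` is a cyclic ester. Its ring has four atoms: C1, C9, C4 and O8, in that order around the ring, with O8 closing back on C1. C1 is the carbonyl carbon, and it carries the one oxygen outside the ring, which has no label. C1 bears no hydrogen. Its three neighbours are that carbonyl oxygen, the ring oxygen O8 and the methylene carbon C9. C9 stands next to the carbonyl group, and C4 stands next to the ring oxygen. Each of these two carbons bears two hydrogens beside its two ring bonds. The ring has no substituent of any other kind: no alkyl group, no aryl group, and no heteroatom beyond the oxygens already named. The molecule is the unsubstituted parent ring, and all four of its ring atoms take part in the change.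

One molecule goes in and two come out. Two ring bonds break, and they share no atom: C9-C1, from a methylene carbon to the carbonyl carbon, and C4-O8, from the other methylene carbon to the ring oxygen. The double bond from C1 to the unlabelled oxygen stands on both sides of the arrow. The two remaining ring bonds are C9-C4 and O8-C1, and each rises to a double bond. C9-C4 is then the double bond of the alkene `C=C`, with two hydrogens on each carbon. O8-C1 is the second carbon-oxygen double bond at C1, which now bears two doubly bonded oxygens in `O=C=O`.

In this class one molecule passes through the saddle point; level, geometries and harmonic frequencies: B3LYP-D3(BJ)/def2-SVP; an ideal gas, 298.15 K, 1 atm; barriers count from the reactant at its lowest located minimum. Added here are the changes in zero-point energy and thermal enthalpy and the entropy term, which is minus the temperature times the change in entropy. In electronic energy 41.0 kcal/mol, in free energy 37.6 kcal/mol: this reaction's correction comes to -3.4 kcal/mol. By itself the entropy term is -0.8 kcal/mol: on one molecule's way to the saddle point, translation and nearly all rotation stay as they were. Over 170 counted reactions of the class: a median of -2.9 kcal/mol, -3.4 kcal/mol to -2.3 kcal/mol for four in five; here it lies at the lower end of that range. Taking 2.9 kcal/mol off the electronic barrier of each of these reactions gave the one in free energy to within 0.6 kcal/mol in at least four cases in five: the margin to keep. Here: 41.0 kcal/mol less 2.9 kcal/mol leaves 38.1 kcal/mol, against 37.6 kcal/mol computed: 0.5 kcal/mol apart, inside the margin.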